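The step as drawn is `CO[C:2]([CH:8]=[CH2:6])=[CH2:9].FC[CH:1]=[O:5]>>CO[C:2]1=[CH:8][CH2:6][O:5][C@@H:1](CF)[CH2:9]1`. A methoxy group sits on C2, right next to the methylene end C9. The other methylene end, C6, carries no substituent and is bonded to C8. On the other partner a fluoromethyl group sits on the aldehyde carbon C1, which is double-bonded to O5.

The step drawn here, read from left to right, is a hetero-Diels-Alder reaction of a diene with a heterodienophile.

Which bonds have to change? C9-C1 forms; C6-O5 forms; C1-O5 drops to a single bond; C9-C2 drops to a single bond; C8-C6 drops to a single bond; C2-C8 rises to a double bond. A six-membered ring closes, with the methoxy group on its alkene carbon. The transition state on this path is exo, and in it the reacting atoms form a ring of six atoms.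

What height should such a step have? The forecaster reasoned that the methoxy group would raise the electron density at C9 and that the fluorine on the adjacent carbon would make C1 more electrophilic. It expected that pairing to bring the barrier under that of an all-carbon cycloaddition. And what of the energy of reaction? The forecaster reasoned that trading pi bonds for single bonds should make the step exothermic. It thought the strong carbonyl pi bond would keep the step less exothermic than all-carbon cases.

Numbers need a convention before they mean anything: unless something else is named, an energy here is an electronic energy at ωB97M-V/def2-TZVP on geometries from B3LYP-D3(BJ)/def2-SVP in the gas phase and a barrier is counted from the separated molecules. Where, then, does the saddle point stand? The calculation arrives at a barrier of 20.5 kcal/mol at ωB97M-V/def2-TZVP//B3LYP-D3(BJ)/def2-SVP in the gas phase, in electronic energy, above the separated molecules. The blind forecast of 20.0 kcal/mol for the barrier in electronic energy above the separated molecules at ωB97M-V/def2-TZVP//B3LYP-D3(BJ)/def2-SVP in the gas phase lies 0.5 kcal/mol under the calculated value and counts as a hit.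

What if the count starts elsewhere? Starting at the minimum of the paired partners, the step shows a barrier of 23.3 kcal/mol at ωB97M-V/def2-TZVP//B3LYP-D3(BJ)/def2-SVP in the gas phase, in electronic energy, above the complex of the two partners. How far apart do the two zeros lie on the geometries' own method? Counted from the complex of the two partners the barrier in electronic energy at B3LYP-D3(BJ)/def2-SVP in the gas phase is 5.1 kcal/mol higher than counted from the separated molecules. Keep basis-set superposition in mind: with a double-zeta basis, partners that sit close use each other's basis functions, so the complex and the saddle point both come out a few kcal/mol too low relative to the separated molecules.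

What happens when the geometries stay and the method changes? On the geometries optimised at B3LYP-D3(BJ)/def2-SVP, the saddle point's and those of the minima on both sides, the barrier in electronic energy above the separated molecules in the gas phase comes to 14.5 kcal/mol at B3LYP-D3(BJ)/def2-SVP, 17.2 kcal/mol at M06-2X/6-31G(d), 17.6 kcal/mol at ωB97X-D/def2-SVP and 20.5 kcal/mol at ωB97M-V/def2-TZVP. Two shifts need stating. Set against B3LYP-D3(BJ)/def2-SVP, M06-2X/6-31G(d)//B3LYP-D3(BJ)/def2-SVP raises the barrier, counted from the separated molecules, by 2.7 kcal/mol; both barriers are in electronic energy in the gas phase. Set against B3LYP-D3(BJ)/def2-SVP, ωB97X-D/def2-SVP//B3LYP-D3(BJ)/def2-SVP raises the barrier, counted from the separated molecules, by 3.1 kcal/mol; both barriers are in electronic energy in the gas phase.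

Where does the step lead? The path ends with a -23.1 kcal/mol reaction energy at ωB97M-V/def2-TZVP//B3LYP-D3(BJ)/def2-SVP in the gas phase, in electronic energy, between the minima at the two ends of the path. The same minima show a -21.3 kcal/mol reaction energy at B3LYP-D3(BJ)/def2-SVP in the gas phase, in electronic energy, between the minima at the two ends of the path. The two sides, taken apart, give a -30.4 kcal/mol reaction energy at ωB97M-V/def2-TZVP//B3LYP-D3(BJ)/def2-SVP in the gas phase, in electronic energy, between the separate, relaxed molecules of the two sides. The blind forecast of -24.0 kcal/mol for the reaction energy in electronic energy between the separate, relaxed molecules of the two sides at ωB97M-V/def2-TZVP//B3LYP-D3(BJ)/def2-SVP in the gas phase lies 6.4 kcal/mol over the calculated value.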